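`C=[C:3](C=O)/[C:5](C)=[N:8]/O`

Two bonds to watch: C3-N8 forms and C5-C3 breaks, as you can read from `C=[C:3](C=O)/[C:5](C)=[N:8]/O>>C=[C:3](C=O)/[N+:8](O)=[C-:5]/C`. A carbon-nitrogen bond forms and a carbon-carbon bond breaks: this step and the other members of its class, steps that start from one molecule, taken from two public data sets and computed anew, share this pattern of bonds. The class takes in which changing bonds share an atom and leaves out all else in a structure; in size the members go up to 10 non-hydrogen atoms. What do you start from? An open-chain oxime, with no ring anywhere in the drawing and no formal charge on any atom. Trace it with your finger from the methylene end to the hydroxyl oxygen: the chain runs through C3, C5 and N8. Begin at C5: it bears a methyl group, a double bond to N8 and a single bond to C3. N8 carries the hydroxyl group, and in the reactant it has no bond to C3. And what sits on C3? A methylene end, bound by a double bond, and a formyl group; C3 bears no hydrogen. Where do the two changing bonds meet? At C3, which trades its partner C5 for N8 within the one molecule. What is new in the product? C3 is bonded to N8. N8 now bears a formal positive charge, and C5 a formal negative charge, with the methyl group as its one carbon neighbour and no hydrogen. One level throughout, B3LYP-D3(BJ)/def2-SVP, gas phase, geometries and harmonic frequencies included; in this class one molecule passes through the saddle point; each barrier is taken from the minimum at the reactant end of the path. No vibration is ever at rest; what all of them keep at absolute zero is the zero-point energy, and its change enters the barrier. This step's barrier: 75.2 kcal/mol in electronic energy, 72.2 kcal/mol with zero-point energy; the correction is -3.0 kcal/mol. 250 steps of the class are counted: their median correction is -2.1 kcal/mol, and four of five run from -3.1 kcal/mol to -1.7 kcal/mol; this step's correction lies inside that range. The rule to carry over: electronic barrier less 2.1 kcal/mol gives the barrier with zero-point energy, within 1.0 kcal/mol for at least four in five counted steps. Here: 75.2 kcal/mol less 2.1 kcal/mol leaves 73.1 kcal/mol, against 72.2 kcal/mol computed: 0.9 kcal/mol apart, inside the margin.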